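`C[C@@H:5]1[CH:2]=[C:6](c2ccccc2F)[CH2:3][C:9]1=[O:8]>>C/[CH:5]=[CH:2]/[C:6](c1ccccc1F)=[CH2:3].[C-:9]#[O+:8]`

`C[C@H:5]1[CH:2]=[C:6](C=O)[CH2:3][C:9]1=[O:8]>>C/[CH:5]=[CH:2]/[C:6](C=O)=[CH2:3].[C-:9]#[O+:8]`

Each of the two reactions drawn here, read from left to right, is a cheletropic loss of carbon monoxide from a cyclic ketone to a diene.

Constant across the 2-fluorophenyl member and the formyl member: the starting molecule is a five-membered all-carbon ring holding one ketone and one ring double bond. Going round the ring: C9, C3, C6, C2, C5, then back to C9. C9 is the ketone carbon and carries O8. C3 is a methylene. C5 carries a methyl group and one hydrogen. C2-C6 is the ring double bond. Two bonds break, C5-C9 and C3-C9, and no new bond between heavy atoms forms. C9 leaves with O8 as carbon monoxide, and C9-O8 rises to a triple bond. In the four-carbon chain left behind, C5-C2 rises to a double bond, C6-C3 rises to a double bond, and C2-C6 drops to a single bond. The changed group sits on C6: a phenyl ring with fluorine on the carbon next to the attachment point in the 2-fluorophenyl member, an aldehyde group in the formyl member. C6 is on neither breaking bond. It is bonded to C3, one of the two atoms that part from C9. Each member gives carbon monoxide plus an open-chain diene with the changed group on C6, a terminal methylene at C3 and the methyl group on C5.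

No lower barrier is named where the two lie within 1.0 kcal/mol; the barriers are given in electronic energy, all of them at B3LYP-D3(BJ)/def2-SVP; for either member a barrier is the height above the reactant at its lowest located minimum; each structure is the one optimised in the gas phase, with the solvent model added by a single-point calculation. In the gas phase the calculation gives 53.9 kcal/mol for the 2-fluorophenyl member and 49.6 kcal/mol for the formyl member: the two lie 4.3 kcal/mol apart, and the formyl member has the lower barrier. The 2-fluorophenyl member comes to a barrier of 54.8 kcal/mol in a conductor-like polarizable continuum model of toluene, the formyl member to one of 50.6 kcal/mol: the formyl member has the lower barrier, by 4.2 kcal/mol. Between the gas phase and the conductor-like model of toluene the two barriers move by +0.9 kcal/mol (the 2-fluorophenyl member) and +1.0 kcal/mol (the formyl member); the formyl member's barrier less the 2-fluorophenyl member's makes a gap of -4.3 kcal/mol before the change and of -4.2 kcal/mol after, a move of 0.1 kcal/mol. Taking the counted pairs of the class together, 320 pairs of 264 reactions, barriers move by 1.1 kcal/mol in the median, gaps by 0.1 kcal/mol, each taken without its sign; in eight of ten pairs the gap moves by 0.3 kcal/mol at most; counted over the 131 pairs whose gap is called in the gas phase: the same order in the conductor-like model of toluene in 122, the other order in none, too close to call in 9; the count takes in this pair too. When a further pair of the class is taken up, carry the gap over from the gas phase to the conductor-like model of toluene unchanged and allow 0.3 kcal/mol, which covers eight cases of ten; against a gap's 0.1 kcal/mol, a barrier's own median move is 1.1 kcal/mol: twice as much or more; these numbers leave aside how near the continuum model comes to the truth. Worked on this pair: a move of 0.1 kcal/mol, within the allowance of 0.3 kcal/mol; the order of the two holds, with the formyl member the lower in the gas phase as in the conductor-like model of toluene.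

How often such an estimate holds was counted on some computed cases of the class; for further cases it may hold less often.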